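A: Bonds to make and break in `CC(=O)c1ccc([C:2]2=[CH:1][CH2:9][N:3]=[N:5][CH2:4]2)cc1>>CC(=O)c1ccc([C:2]([CH:1]=[CH2:9])=[CH2:4])cc1.[N:3]#[N:5]`: C9-N3 breaks and C4-N5 breaks. C9-C1 rises to a double bond, C2-C4 rises to a double bond, C1-C2 drops to a single bond, and N5-N3 goes from a double bond to a triple bond.

B: Read the ring for me.

A: The reactant holds a six-membered ring. Going round it: C2, C1, C9, N3, N5, C4, and back to C2. C1 and C2 share the carbon-carbon double bond, the two nitrogens share the other double bond, and C9 and C4 are the two methylene carbons, each joined to one nitrogen.

B: Which atoms keep their substituents?

A: The benzene ring stays on C2 on both sides of the arrow. It bears an acetyl group para to C2, and none of the atoms of that group is labelled.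

B: So the two breaking bonds differ as drawn?

A: They do. C9 is joined to C1, which carries one hydrogen; C4 is joined to C2, which carries the aryl group. The four carbons C4, C2, C1 and C9 stay in one chain, and the two nitrogens leave as a molecule of their own. In that chain C9 and C1 share one double bond and C2 and C4 the other, with C1-C2 the single bond between them.

B: The step drawn here, read from left to right, is a retro-Diels-Alder loss of dinitrogen from a 3,6-dihydropyridazine to a diene.

A: Then the questions are open. Where on the path does the transition state lie? Do C9-N3 and C4-N5 change together or one after the other? How high is the barrier, and what does the whole step yield in energy?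

B: Follow the two breaking bonds along the path, then. What do their lengths and bond orders show?

A: The level is B3LYP-D3(BJ)/def2-SVP in the gas phase and the energies are given in electronic energy, unless something else is named; a barrier is counted from the minimum at the reactant end of the path. The charges are IAO charges and the bond orders are of Wiberg's kind, in the IAO basis. Watch C9-N3 and C4-N5 in the ring. In the calculation, 4% into the stretch of the path in which the bonds change, the electronic energy at B3LYP-D3(BJ)/def2-SVP in the gas phase stands at 2.9 kcal/mol above the minimum at the reactant end of the path; C9-N3 is 1.62 Å long (bond order 0.86), C4-N5 is 1.57 Å long (0.89).

B: Now go to the highest point of the profile. How long are those two bonds there?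

A: On the computed path, 28% into that stretch the energy stands at 9.8 kcal/mol; C9-N3 is 1.89 Å long (bond order 0.55), C4-N5 is 1.78 Å long (0.62). At 28% of that stretch the path is not yet at its end: the energy there lies 39.9 kcal/mol above the minimum at the product end of the path. A reaction energy of -30.1 kcal/mol in electronic energy between the minima at the two ends of the path at B3LYP-D3(BJ)/def2-SVP in the gas phase.

B: How high is the barrier?

A: The calculation gives a barrier in electronic energy above the minimum at the reactant end of the path at B3LYP-D3(BJ)/def2-SVP in the gas phase that comes to 9.8 kcal/mol. Beside it stands a barrier in electronic energy above the minimum at the reactant end of the path at ωB97M-V/def2-TZVP//B3LYP-D3(BJ)/def2-SVP in the gas phase that comes to 12.8 kcal/mol.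

B: And the place of the transition state? Is it early or late?

A: The transition state lies at 28% of the stretch of the path in which the bonds change. Judged by how far the bond changes have come, the transition state is early.

B: Do C9-N3 and C4-N5 break in one stage, or is there a pause between them?

A: Along the path the bonds change in one stage. As for the breaking bonds, C9-N3 reaches half of its change at 33% of the stretch of the path in which the bonds change, and C4-N5 reaches half of its change at 38% of that stretch. For steps of this kind the more reliable ωB97M-V/def2-TZVP puts the reaction energy about 5 kcal/mol lower than B3LYP-D3(BJ)/def2-SVP does, which would make it about -35 kcal/mol for this step.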